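Look at this reaction and start with the groups on its reacting atoms: `C[C:6](=[CH:2]/N)/[C:9](C)=[C:4](/C)N>>C[C:6]1=[C:9](C)[C:4](C)(N)[CH:2]1N`. The steps of one class all share one pattern of changing bonds between the same elements; in this step a carbon-carbon bond forms, a carbon-carbon single bond becomes a double bond and two carbon-carbon double bonds become single bonds; the members are steps that start from one molecule, taken from a public data set and computed anew. The sorting looks at the changing bonds and at which of them share an atom, at nothing beyond in the molecule; the members hold up to 10 non-hydrogen atoms.

What is the reactant? It is an open-chain diene, and its four reacting carbons run in a row: C2, C6, C9, C4. Double bonds stand at C2-C6 and C9-C4, with the single bond C9-C6 between them. What do these carbons carry? C2 is the chain end with one hydrogen and one amino group. C4 is the other end, and it bears a methyl group and an amino group. Each inner carbon, C6 and C9, bears one methyl group.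

Which bonds change? The two chain ends join: C4-C2 forms as a new carbon-carbon single bond. In the same step C9-C4 drops to a single bond, C6-C2 drops to a single bond, and C9-C6 rises to a double bond. At the saddle point the reacting atoms form a ring of four atoms. What comes out? A cyclobutene, in which C4 and C2 are now saturated ring carbons, each bearing its amino group, and C6 and C9 are the two alkene carbons.

Geometries from B3LYP-D3(BJ)/def2-SVP; on them electronic energies in the gas phase, barriers from the minimum at the reactant end of the path. From B3LYP/def2-SVP to B3LYP-D3(BJ)/def2-SVP this step's barrier goes from 54.1 kcal/mol to 53.4 kcal/mol: by -0.7 kcal/mol. Eight of ten of the 388 steps of its class computed alike show a move between -1.2 kcal/mol and +0.1 kcal/mol, with a median of -0.5 kcal/mol: this step lies inside that span. In the median the class hardly moves, by -0.5 kcal/mol: what matters is the allowance; what carries over to a next step computed alike is the barrier at B3LYP/def2-SVP plus the class's median, with an allowance of 0.7 kcal/mol, as an estimate of the barrier at B3LYP-D3(BJ)/def2-SVP: it held in eight of ten or more of these steps. For this step the sum of 54.1 kcal/mol and the median is 53.6 kcal/mol; the barrier at B3LYP-D3(BJ)/def2-SVP is 53.4 kcal/mol, 0.2 kcal/mol away, within the allowance; without the median the distance is 0.7 kcal/mol. This step is one of the 388 steps counted.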